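`CC(=O)[C:9]#[N+:7][O-:5].C[C:8]#[C:2]c1ccccn1`

Two bonds have to be made, C9-C8 and O5-C2, and the reaction that calls for them is `CC(=O)[C:9]#[N+:7][O-:5].C[C:8]#[C:2]c1ccccn1>>CC(=O)[c:9]1[n:7][o:5][c:2](-c2ccccn2)[c:8]1C`. As drawn, from left to right, this step is a 1,3-dipolar cycloaddition of a nitrile oxide to an alkyne. The nitrile oxide `CC(=O)[C:9]#[N+:7][O-:5]` reacts through the chain C9, N7, O5. C9 is joined to N7 by a triple bond, N7 carries a formal positive charge, and O5, singly bonded to N7, carries a formal negative charge. C9 also carries an acetyl group, bonded through its carbonyl carbon. The alkyne `C[C:8]#[C:2]c1ccccn1` has its triple bond between C8 and C2. C8 carries a methyl group, and C2 carries a pyridine ring, attached through the ring carbon next to the ring nitrogen. The drawing pairs the ends of the chain with the ends of the alkyne in one sense: the carbon end C9 meets the methyl-bearing C8, and the oxygen end O5 meets C2, the alkyne carbon that carries the pyridine ring. The product `CC(=O)[c:9]1[n:7][o:5][c:2](-c2ccccn2)[c:8]1C` has a new five-membered ring, made up of C9, N7, O5, C2 and C8, in which the nitrogen and the oxygen are neighbours and the drawing shows no formal charges. The triple bonds C9-N7 and C8-C2 of the reactants stand in that ring as ring bonds. C9 now bears two ring neighbours and the acetyl group, C8 two ring neighbours and the methyl group, and C2 two ring neighbours and the pyridine ring. On geometries from B3LYP-D3(BJ)/def2-SVP throughout: electronic energies in the gas phase, with barriers from the separated molecules. Between M06-2X/def2-TZVP and ωB97M-V/def2-TZVP this step's barrier moves by -2.6 kcal/mol: from 17.0 kcal/mol to 14.4 kcal/mol. Over 138 steps of the class, computed alike, that change has a median of -3.0 kcal/mol; its middle eight tenths run from -3.8 kcal/mol to -1.6 kcal/mol: this step lies inside that span. For a next step computed alike expect the barrier at ωB97M-V/def2-TZVP within 1.4 kcal/mol of its barrier at M06-2X/def2-TZVP plus the class's median: the sum lay that near in eight of ten or more of the steps counted. If nothing is added, this step's barrier at M06-2X/def2-TZVP is 2.6 kcal/mol off the one at ωB97M-V/def2-TZVP; the class's median added gives a sum of 14.0 kcal/mol, 0.4 kcal/mol away: within the allowance. This step is one of the 138 steps counted.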